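Look at what sits on and next to the reacting atoms in `O=[C:9]([CH:1]=[N+:8]=[N-:7])[CH2:5]Cc1cccc(C(F)(F)F)c1>>[N:7]#[N:8].O=[C:9]=[CH:1][CH2:5]Cc1cccc(C(F)(F)F)c1`. As drawn, from left to right, this step is a Wolff rearrangement. What stands on C9? It is a ketone carbon: it carries the carbonyl oxygen and has two carbon neighbours, C1 and C5. And C1? This is the diazo carbon, carrying one hydrogen and joined to N8, which in turn is joined to the terminal N7. As drawn, N8 has a formal plus charge and N7 a formal minus charge. C5 is a methylene carbon. Its other carbon neighbour is a second methylene, and that one is attached to a benzene ring with a trifluoromethyl group in the meta position. Your reactant is therefore an alpha-diazo ketone with an arylethyl chain on C9.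

What do you find on the right? There are two molecules. One is dinitrogen, made of N7 and N8, which are double-bonded on the left and triple-bonded here, with both formal charges gone. The other is a ketene, in which C9 has only two neighbours, its oxygen and C1. Which bond is new? C5-C1 forms, giving C1 its hydrogen and C5 as its substituents. Which bonds are gone? C5-C9 breaks, and C1-N8 breaks as well. C5 passes from C9 to C1, and N8 leaves C1 with N7 attached. C9-C1 rises to a double bond.

Only the level of the energy changes: the geometries are those of B3LYP-D3(BJ)/def2-SVP; a reaction energy is the difference between the separate, relaxed molecules of the two sides; the energies are electronic, in the gas phase. At B3LYP-D3(BJ)/def2-SVP this step's reaction energy is -20.7 kcal/mol; at ωB97M-V/def2-TZVP it is -31.7 kcal/mol; the shift is -11.0 kcal/mol. In this class, with 110 steps counted, the median shift is -11.2 kcal/mol, with eight of ten between -12.1 kcal/mol and -10.9 kcal/mol; among those counted, this step lies inside that span. For a further step of this class, its reaction energy at B3LYP-D3(BJ)/def2-SVP less 11.2 kcal/mol stands for the one at ωB97M-V/def2-TZVP, usually to within 0.9 kcal/mol (how far the span above reaches from its median); the margin tells how well the one level can stand in for the other in this class, not how accurate either is. For this step the rule yields -20.7 kcal/mol less 11.2 kcal/mol, that is -31.9 kcal/mol, where ωB97M-V/def2-TZVP gives -31.7 kcal/mol, 0.2 kcal/mol away, inside the margin.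

How often such an estimate holds was counted on some computed cases of the class; for further cases it may hold less often.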